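`c1csc([C:7]#[N+:8][O-:6])c1.C/[CH:1]=[CH:9]/CC#N`

Notes to self on this one. The ring where the bonds change, at the saddle point, has five atoms: C7, N8, O6, C1 and C9. The step as drawn: `c1csc([C:7]#[N+:8][O-:6])c1.C/[CH:1]=[CH:9]/CC#N>>C[C@H:1]1[O:6][N:8]=[C:7](c2cccs2)[C@@H:9]1CC#N`. The step drawn here, read from left to right, is a 1,3-dipolar cycloaddition of a nitrile oxide to an alkene. Reading the drawing: two bonds form, C7-C9 and O6-C1. C9-C1 drops to a single bond. C7-N8, triple on the left, is drawn double on the right. C7 carries the thiophene ring on both sides, C1 its methyl group, and C9 the methylene that holds the cyano group. The product is a five-membered ring with oxygen bonded to nitrogen.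

Remember how the numbers were made: the saddle point and the minima on both sides were optimised at B3LYP-D3(BJ)/def2-SVP. Every other level below is a single point on those structures. Open questions for later me: how high is the barrier at the geometry's own level, how much energy comes free on closing the ring, and how far does each number shift once the level alone is changed?

Here the level is B3LYP-D3(BJ)/def2-SVP in the gas phase, energies are told in electronic energy and a barrier is measured from the separated molecules, save where something else is named. The calculation finds a barrier of 9.7 kcal/mol above the separated molecules, in electronic energy at B3LYP-D3(BJ)/def2-SVP in the gas phase. Beside it stands a -44.5 kcal/mol reaction energy between the separate, relaxed molecules of the two sides, in electronic energy at B3LYP-D3(BJ)/def2-SVP in the gas phase.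

Now one change at a time, beginning with the dispersion term. With that term left out, the step has a barrier of 20.0 kcal/mol above the separated molecules, in electronic energy at B3LYP/def2-SVP//B3LYP-D3(BJ)/def2-SVP in the gas phase. The same single point carries a -36.2 kcal/mol reaction energy between the separate, relaxed molecules of the two sides, in electronic energy at B3LYP/def2-SVP//B3LYP-D3(BJ)/def2-SVP in the gas phase. At B3LYP-D3(BJ)/def2-SVP, in electronic energy, the D3(BJ) dispersion term lowers the barrier, counted from the separated molecules, by 10.3 kcal/mol.

Next the dispersion term is back in and the basis set is swapped. Here the step has a barrier of 7.9 kcal/mol above the separated molecules, in electronic energy at B3LYP-D3(BJ)/6-31G(d)//B3LYP-D3(BJ)/def2-SVP in the gas phase. That single point comes with a -48.8 kcal/mol reaction energy between the separate, relaxed molecules of the two sides, in electronic energy at B3LYP-D3(BJ)/6-31G(d)//B3LYP-D3(BJ)/def2-SVP in the gas phase. In electronic energy in the gas phase, the change from B3LYP-D3(BJ)/def2-SVP to B3LYP-D3(BJ)/6-31G(d)//B3LYP-D3(BJ)/def2-SVP lowers the barrier, counted from the separated molecules, by 1.8 kcal/mol.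

Then a different functional on that same basis set. The step now has a barrier of 13.5 kcal/mol above the separated molecules, in electronic energy at M06-2X/6-31G(d)//B3LYP-D3(BJ)/def2-SVP in the gas phase. Alongside comes a -54.9 kcal/mol reaction energy between the separate, relaxed molecules of the two sides, in electronic energy at M06-2X/6-31G(d)//B3LYP-D3(BJ)/def2-SVP in the gas phase. In electronic energy in the gas phase, the change from B3LYP-D3(BJ)/def2-SVP to M06-2X/6-31G(d)//B3LYP-D3(BJ)/def2-SVP raises the barrier, counted from the separated molecules, by 3.8 kcal/mol.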